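`CC(=O)c1ccc([C:9]([O:5][CH2:6][CH:3]=[CH2:7])=[CH2:2])cc1`

A: Start with what sits on C9 in `CC(=O)c1ccc([C:9]([O:5][CH2:6][CH:3]=[CH2:7])=[CH2:2])cc1>>CC(=O)c1ccc([C:9](=[O:5])[CH2:2][CH2:7][CH:3]=[CH2:6])cc1`. As drawn, C9 carries three things: the aryl ring, which has an acetyl group para to C9; the methylene carbon C2, through a double bond; and the ether oxygen O5.

B: And on the oxygen?

A: O5 carries an allyl group. C6 is its methylene next to oxygen, C3 is the carbon with one hydrogen, and C7 is the terminal methylene, double-bonded to C3.

B: So the chain runs C2, C9, O5, C6, C3, C7, with a double bond at each end of it.

A: Yes. The two ends of that chain are C2 and C7, both methylene carbons.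

B: What does the product side show?

A: In the product, C2 and C7 are bonded to each other, and O5 is no longer bonded to C6. C9 is now a ketone carbon with O5 as its carbonyl oxygen, and C6 is the terminal methylene of a double bond to C3. The allyl fragment has changed its point of attachment: it was held through C6 on oxygen, and it is now held through C7 on carbon.

B: Is any other group touched?

A: The aryl ring and the acetyl group stand unchanged on both sides. The product carries two ketone groups para to each other on that ring, the acetyl group and the one at C9.

B: And the shape of the saddle point?

A: In the calculation, the reacting atoms at the transition state form a ring of six atoms, and that ring is a boat.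

B: How high is that saddle point?

A: No structure was relaxed in a solvent: each number there rests on single points at the gas-phase geometries and is set against the gas phase; energies are electronic, at B3LYP-D3(BJ)/def2-SVP, the barrier counted from the minimum at the reactant end of the path; 0.5 kcal/mol or less counts as about the same. The calculation gives a barrier of 27.7 kcal/mol in the gas phase.

B: In the conductor-like model acetonitrile lowers the barrier by 1.4 kcal/mol and toluene lowers it by 0.7 kcal/mol.

A: In SMD acetonitrile lowers the barrier by 1.4 kcal/mol and toluene lowers it by 0.9 kcal/mol.

B: Which of the two continuum models is used, the conductor-like one or SMD, moves the barrier by no more than 0.5 kcal/mol for either solvent.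

A: The charges are IAO charges.

B: The labelled atoms as drawn are the six of that chain, C2, C9, O5, C6, C3 and C7: C2-C7 forms, O5-C6 breaks, C9-O5 rises to a double bond, C6-C3 rises to a double bond, C2-C9 drops to a single bond and C3-C7 drops to a single bond.

A: Signs aside, the labelled atoms bear 0.13 e more charge at the transition state than at the reactant end of the path. Of every 100 steps computed alike whose labelled atoms bear over 0.10 e more charge, signs aside, at the transition state, acetonitrile in the conductor-like model lowers the barrier in 64, leaves it about the same in 21 and raises it in 15: this step is one of the 64 with the lower barrier; in SMD acetonitrile lowers this step's barrier.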